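The drawn step, `CC(=O)[N-:1]/[N+:8](C)=[N:4]/C(F)F.N#CC[C:3]#[CH:7]>>CC(=O)[N:1]1[N:8](C)[N:4](C(F)F)[C:3](CC#N)=[CH:7]1`, puts an acetyl group on N1, a methyl group on N8 and a difluoromethyl group on N4. N1 bears the formal negative charge and N8 the formal positive one. On the other partner, C3 carries a cyanomethyl group and C7 is the terminal carbon with its hydrogen. Two bonds form, N4-C3 and N1-C7. The product is a five-membered ring of three nitrogens and two carbons.

The step drawn here, read from left to right, is a 1,3-dipolar cycloaddition of an azimine to an alkyne.

What should the substituents do to the climb? The forecaster reasoned that the acetyl group would draw the negative charge of N1 into the carbonyl and that this would raise the barrier. It thought the difluoromethyl group would temper N4 as well. The forecaster judged the cyanomethyl group too weakly withdrawing to change the triple bond much. From all this the forecaster expected a barrier typical of a stabilised dipole meeting an unactivated alkyne.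

And the energy of the whole step? The forecaster reasoned that forming two new sigma bonds should run strongly downhill. It also thought that the two nitrogen-nitrogen single bonds of the ring would trim that release, and that the lost conjugation with the acetyl group would trim it further.

How high is the barrier? Energies are given in electronic energy at ωB97M-V/def2-TZVP//B3LYP-D3(BJ)/def2-SVP in the gas phase and a barrier is counted from the separated molecules, unless something else is named. The calculation arrives at a barrier of 14.7 kcal/mol in electronic energy above the separated molecules at ωB97M-V/def2-TZVP//B3LYP-D3(BJ)/def2-SVP in the gas phase. The blind forecast of 21.0 kcal/mol for the barrier in electronic energy above the separated molecules at ωB97M-V/def2-TZVP//B3LYP-D3(BJ)/def2-SVP in the gas phase lies 6.3 kcal/mol over the calculated value.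

What happens to that figure under other kinds of energy? Adding zero-point energy leads to a barrier of 15.9 kcal/mol in electronic energy with zero-point energy above the separated molecules at ωB97M-V/def2-TZVP//B3LYP-D3(BJ)/def2-SVP in the gas phase. The enthalpy of activation is the heat content of the saddle point minus that of the separated molecules, with vibrational and thermal energy included. Its value is a barrier of 15.3 kcal/mol in enthalpy above the separated molecules at ωB97M-V/def2-TZVP//B3LYP-D3(BJ)/def2-SVP in the gas phase. At B3LYP-D3(BJ)/def2-SVP in the gas phase, enthalpy in place of electronic energy moves the barrier, counted from the separated molecules, by 0.6 kcal/mol: the two values count as about the same. Free energy brings a barrier of 29.6 kcal/mol in free energy (harmonic, 1 atm) above the separated molecules at ωB97M-V/def2-TZVP//B3LYP-D3(BJ)/def2-SVP in the gas phase. At B3LYP-D3(BJ)/def2-SVP in the gas phase, free energy (harmonic, 1 atm) in place of electronic energy raises the barrier, counted from the separated molecules, by 14.9 kcal/mol. Treating the low modes after Grimme gives a barrier of 29.9 kcal/mol in free energy (low modes after Grimme, 1 atm) above the separated molecules at ωB97M-V/def2-TZVP//B3LYP-D3(BJ)/def2-SVP in the gas phase. The other standard state then gives a barrier of 28.0 kcal/mol in free energy (low modes after Grimme, 1 M) above the separated molecules at ωB97M-V/def2-TZVP//B3LYP-D3(BJ)/def2-SVP in the gas phase. With harmonic modes, that standard state gives a barrier of 27.7 kcal/mol in free energy (harmonic, 1 M) above the separated molecules at ωB97M-V/def2-TZVP//B3LYP-D3(BJ)/def2-SVP in the gas phase.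

What do other levels make of the same geometries? The barrier in electronic energy above the separated molecules in the gas phase, always with the saddle point and the minima on both sides as optimised at B3LYP-D3(BJ)/def2-SVP, comes to 8.2 kcal/mol at B3LYP-D3(BJ)/def2-SVP, 13.2 kcal/mol at M06-2X/6-311+G(d,p), 7.2 kcal/mol at PBE0-D3(BJ)/def2-SVP, 11.8 kcal/mol at PBE0-D3(BJ)/def2-TZVP and 14.7 kcal/mol at ωB97M-V/def2-TZVP. Set against B3LYP-D3(BJ)/def2-SVP, M06-2X/6-311+G(d,p)//B3LYP-D3(BJ)/def2-SVP raises the barrier, counted from the separated molecules, by 5.0 kcal/mol; both barriers are in electronic energy in the gas phase. Set against B3LYP-D3(BJ)/def2-SVP, PBE0-D3(BJ)/def2-TZVP//B3LYP-D3(BJ)/def2-SVP raises the barrier, counted from the separated molecules, by 3.6 kcal/mol; both barriers are in electronic energy in the gas phase.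

What does a continuum medium do to the barrier? For acetonitrile, the barrier, counted from the separated molecules, rises by 1.7 kcal/mol on the way from the gas phase into a conductor-like polarizable continuum model of acetonitrile, at B3LYP-D3(BJ)/def2-SVP, in electronic energy. With the second model, the barrier, counted from the separated molecules, rises by 1.1 kcal/mol on the way from the gas phase into the SMD (solvation model based on density) continuum model of acetonitrile, at B3LYP-D3(BJ)/def2-SVP, in electronic energy. For toluene, the barrier, counted from the separated molecules, moves by 1.0 kcal/mol on the way from the gas phase into a conductor-like polarizable continuum model of toluene, at B3LYP-D3(BJ)/def2-SVP, in electronic energy: the two values count as about the same. With the second model, the barrier, counted from the separated molecules, moves by 0.4 kcal/mol on the way from the gas phase into the SMD (solvation model based on density) continuum model of toluene, at B3LYP-D3(BJ)/def2-SVP, in electronic energy: the two values count as about the same.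

Where does the step lead? The path shows a reaction energy of -58.5 kcal/mol in electronic energy between the minima at the two ends of the path at ωB97M-V/def2-TZVP//B3LYP-D3(BJ)/def2-SVP in the gas phase. The geometry level shows a reaction energy of -57.4 kcal/mol in electronic energy between the minima at the two ends of the path at B3LYP-D3(BJ)/def2-SVP in the gas phase. The step shows a reaction energy of -68.6 kcal/mol in electronic energy between the separate, relaxed molecules of the two sides at ωB97M-V/def2-TZVP//B3LYP-D3(BJ)/def2-SVP in the gas phase. The blind forecast of -38.0 kcal/mol for the reaction energy in electronic energy between the separate, relaxed molecules of the two sides at ωB97M-V/def2-TZVP//B3LYP-D3(BJ)/def2-SVP in the gas phase lies 30.6 kcal/mol over the calculated value.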